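Student: Where along its path does this ring closure reach its top, and how high is that top?

Tutor: Start with what the drawing shows. The reactant `C/[CH:3]=[C:9](C)/[CH:4]=[CH:5]/N` is an open chain of four reacting carbons, C3, C9, C4 and C5. C3 carries a methyl group, C9 carries another methyl group, C4 carries only hydrogen, and C5 carries the amino group. The product `C[CH:3]1[CH:5](N)[CH:4]=[C:9]1C` is a ring of four atoms made of these same carbons. To get there, C5-C3 forms as a new bond between the two chain ends. C9-C3 drops to a single bond, C9-C4 rises to a double bond, and C4-C5 drops to a single bond. The amino group then sits on a saturated ring carbon, next to the methyl-bearing C3.

What would one expect from the structures alone? A forecaster reasoned that a single new bond closing the ring, with the double bonds shifting around it, should run through one transition state in one stage. The forecaster argued that giving up an open conjugated chain for a small ring would cost energy, and that the amino group would lose its conjugation with the chain as well. It reasoned that so costly a closure should have a transition state that looks like the product, so a late one was expected. For the height, the forecaster thought the parent closure would set a tall reference. It expected the amino group to take something off at the transition state, while the lost conjugation should put something back.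

Now walk the path. Two conventions come before any value: unless something else is named, an energy here is an electronic energy at B3LYP-D3(BJ)/def2-SVP in the gas phase, and a barrier is counted from the minimum at the reactant end of the path, and bond orders are Wiberg bond orders in the IAO basis. Look at the gap between the two chain ends where the bond changes open: at 2% of the stretch of the path in which the bonds change the electronic energy at B3LYP-D3(BJ)/def2-SVP in the gas phase is 15.6 kcal/mol above the minimum at the reactant end of the path, with C5-C3 at 2.62 Å (bond order 0.12). The next thing to ask is where the top of the path stands. The calculation gives the answer that the transition state lies at 59% of the stretch of the path in which the bonds change. For the new bond itself the calculation finds that C5-C3 reaches half of its change at 58% of that stretch. On the position: the blind forecast that the transition state would be late does not hold: judged by how far the bond changes have come, the transition state is central.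

Beyond the top, look again at the same pair of carbons and at what the energy is there: at 75% of the stretch of the path in which the bonds change the electronic energy at B3LYP-D3(BJ)/def2-SVP in the gas phase is 30.2 kcal/mol above the minimum at the reactant end of the path, with C5-C3 at 1.92 Å (bond order 0.75). On the course of the path: the blind forecast that the path would run in one stage holds: along the path the bonds change in one stage.

That leaves the height. For the climb the calculation gives a barrier of 34.6 kcal/mol in electronic energy above the minimum at the reactant end of the path at B3LYP-D3(BJ)/def2-SVP in the gas phase. A second treatment on the same geometries gives a barrier of 34.9 kcal/mol in electronic energy above the minimum at the reactant end of the path at ωB97M-V/def2-TZVP//B3LYP-D3(BJ)/def2-SVP in the gas phase. On the height: the blind forecast of 40.0 kcal/mol for the barrier in electronic energy above the minimum at the reactant end of the path at B3LYP-D3(BJ)/def2-SVP in the gas phase came out 5.4 kcal/mol too high.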